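As drawn, the diene `C[Si](C)(C)[C:8]([CH:3]=[CH2:6])=[CH2:1]` carries a trimethylsilyl group on the internal carbon C8, which is joined to the methylene end C1 and to C3; C3 in turn is joined to the other methylene end, C6. The alkene `O=[N+]([O-])[CH:7]=[CH2:9]` carries its nitro group on C7, and C9 is an unsubstituted methylene carbon. Both partners are unsymmetrical, so the two ends of the diene can meet the two carbons of the alkene in two ways. In the meta paths C6-C9 forms and C1-C7 forms, giving `C[Si](C)(C)[C:8]1=[CH:3][CH2:6][CH2:9][C@@H:7]([N+](=O)[O-])[CH2:1]1`. In the para paths C6-C7 forms and C1-C9 forms, giving `C[Si](C)(C)C1=CC[C@@H]([N+](=O)[O-])CC1` or its mirror image `C[Si](C)(C)C1=CC[C@H]([N+](=O)[O-])CC1`. The hand drawn is arbitrary: each path, meta or para, gives both enantiomers of its product. Each pairing comes in an exo and an endo arrangement, and in every case the reacting atoms form a ring of six atoms at the transition state. That makes four rival paths from one pair of starting molecules.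

From the structures alone, the forecaster reasoned that the silyl group on C8 pushes electron density mainly onto C1. It reasoned that C9 should be the electrophilic carbon of the nitro alkene. The para paths pair these two atoms, so the forecaster expected that both para paths would have the smaller barriers. The meta pairing was thought to be mismatched in polarity, and the forecaster argued that it would put the nitro group close to the carbon bearing silicon. Within the para pair, the forecaster expected an attraction between the nitro group and the diene to help the endo arrangement. Within the meta pair, the forecaster thought that the endo arrangement would bring the nitro group toward the silyl methyl groups, so exo meta should come before endo meta.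

For the energies, the level is ωB97M-V/def2-TZVP//B3LYP-D3(BJ)/def2-SVP in the gas phase and the energies are given in electronic energy, unless something else is named; a barrier is counted from the separated molecules. On the ranking, the blind forecast that the barriers would rise in the order the endo para path, the exo para path, the exo meta path and the endo meta path does not hold: in rising order of the barrier in electronic energy above the separated molecules at ωB97M-V/def2-TZVP//B3LYP-D3(BJ)/def2-SVP in the gas phase: the endo para path, 11.6 kcal/mol, and the endo meta path, 11.7 kcal/mol, about the same; the exo meta path, 14.1 kcal/mol, and the exo para path, 14.3 kcal/mol, about the same.

The geometries of the four saddle points can now be taken in turn, beginning with the lengths of the two new bonds. The exo meta structure has C6-C9 at 2.14 Å and C1-C7 at 2.43 Å at the transition state of the exo meta path. For what follows, the bond orders are of Wiberg's kind, in the IAO basis, at B3LYP-D3(BJ)/def2-SVP. In that structure C6-C9 stands at 40% of its change in bond order at the transition state of the exo meta path, and C1-C7 stands at 25% of its change in bond order. In its endo counterpart C1-C7 at the transition state of the endo meta path, 2.46 Å, is longer than C6-C9, 2.14 Å, and at the transition state of the endo meta path, C6-C9 is further along than C1-C7. Turning to the other pairing, C1-C9 at the transition state of the exo para path, 2.11 Å, is shorter than C6-C7, 2.46 Å, and at the transition state of the exo para path, C1-C9 is further along than C6-C7. The optimised endo para structure shows C6-C7 at 2.48 Å and C1-C9 at 2.11 Å at the transition state of the endo para path; there C1-C9 stands at 42% of its change in bond order, while C6-C7 stands at 22% of its change in bond order. As to where the saddle points lie along the change in bonding, the transition state is early in all four paths.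

The products offer a second point of comparison: in rising order of the reaction energy in electronic energy between the separate, relaxed molecules of the two sides at ωB97M-V/def2-TZVP//B3LYP-D3(BJ)/def2-SVP in the gas phase: the endo meta path, -53.2 kcal/mol, and the exo meta path, -53.2 kcal/mol, and the exo para path, -53.0 kcal/mol, and the endo para path, -52.4 kcal/mol, about the same. The gap between the two mirror-image para products can only come from the conformers computed.

What remains is the spread among the barriers. The four values span a range of 2.7 kcal/mol between the lowest and the highest value of the barrier in electronic energy above the separated molecules at ωB97M-V/def2-TZVP//B3LYP-D3(BJ)/def2-SVP in the gas phase in the series. Within the para pairing, the barrier in electronic energy above the separated molecules at ωB97M-V/def2-TZVP//B3LYP-D3(BJ)/def2-SVP in the gas phase of the exo para path lies 2.7 kcal/mol above that of the endo para path. Between the two endo arrangements, the barrier in electronic energy above the separated molecules at ωB97M-V/def2-TZVP//B3LYP-D3(BJ)/def2-SVP in the gas phase of the endo meta path and that of the endo para path lie 0.1 kcal/mol apart, which counts as about the same. On these energies the endo para path and the endo meta path lie too close to name a winner.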